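`CC(C)(C)C[CH:5]=[O+:9][BH-:7](C)C`

Of the reacting atoms, C5 carries one hydrogen of its own and a methylene group, and that methylene group is attached to a tert-butyl group; B7 carries two methyl groups beside H7: `CC(C)(C)C[CH:5]=[O+:9][BH-:7](C)C>>CC(C)(C)C[CH2:5][O:9][B:7](C)C`. As drawn, from left to right, this step is a hydride shift from boron to carbon in the Lewis adduct of a borane and a carbonyl compound.

The carbonyl compound in the adduct is an aldehyde: C5 is the carbonyl carbon, joined to O9 by a double bond. O9 is also bonded to B7 and carries a formal positive charge. B7 has four substituents, namely the two methyl groups, H7 and O9, and it carries a formal negative charge. The adduct is neutral overall, with the two formal charges on neighbouring atoms. Read along the chain, the reacting atoms run H7, B7, O9, C5. H7 and C5 stand at the two ends of that chain, with no bond between them in the drawn reactant. The tert-butyl group stands one carbon away from C5 and has no bond among those that change; the same is true of the two methyl groups on B7.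

Across the reaction, one bond forms and one breaks. H7-C5 forms and B7-H7 breaks. C5-O9 drops to a single bond. B7-O9 is drawn as a single bond on both sides of the arrow. In the product, C5 is a methylene carbon bearing two hydrogens, the former H7 among them; O9 is a neutral oxygen between C5 and B7; and B7 is a neutral boron with three substituents, O9 and the two methyl groups.

Counted from the reactant at its lowest located minimum; in this class one molecule passes through the saddle point; all at B3LYP-D3(BJ)/def2-SVP in the gas phase, the geometries and harmonic frequencies too. The energy that vibrations keep at absolute zero, the zero-point energy, differs between starting point and saddle point: that difference is added. 13.0 kcal/mol in electronic energy, 12.2 kcal/mol with zero-point energy: a correction of -0.8 kcal/mol. 177 reactions counted for the class: a median correction of -0.9 kcal/mol, four in five between -1.2 kcal/mol and -0.7 kcal/mol. Among these reactions a correction of -0.9 kcal/mol brought the electronic barrier to the one with zero-point energy, within a margin of 0.3 kcal/mol, in at least four cases in five. What the median correction gives here, 12.1 kcal/mol, misses the computed 12.2 kcal/mol by 0.1 kcal/mol: inside the margin.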